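`Clc1ccccc1[C:2]([S:1][CH2:5][CH:4]=[CH2:6])=[CH2:3]`

A: Start with the ring of atoms in which the bonds change: S1, C2, C3, C6, C4, C5. In `Clc1ccccc1[C:2]([S:1][CH2:5][CH:4]=[CH2:6])=[CH2:3]` they form an open chain, with the chlorophenyl group on C2.
B: Which bonds are made and unmade on the way to `Clc1ccccc1[C:2](=[S:1])[CH2:3][CH2:6][CH:4]=[CH2:5]`?
A: C3-C6 forms between the two methylene ends. S1-C5 breaks. C2-S1 rises to a double bond, and so does C5-C4. C3-C2 drops to a single bond, and C4-C6 drops to a single bond as well.
B: And the shape at the saddle point?
A: There the reacting atoms form a ring of six atoms, and the calculation has it as a boat.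
B: Then the open questions. How high is the barrier, and how does its value depend on the level chosen?
A: A convention before any number: what follows is electronic energy at B3LYP-D3(BJ)/def2-SVP in the gas phase wherever nothing else is named, with each barrier counted from the reactant at its lowest located minimum.
B: Go on, at the level of the geometry itself.
A: The optimised structures yield a 23.4 kcal/mol barrier in electronic energy above the reactant at its lowest located minimum at B3LYP-D3(BJ)/def2-SVP in the gas phase. Across the step stands a reaction energy in electronic energy between the separate, relaxed molecules of the two sides at B3LYP-D3(BJ)/def2-SVP in the gas phase that comes to -4.7 kcal/mol.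
B: Now keep those structures and take away the dispersion term only. What comes out?
A: The single points give a 22.9 kcal/mol barrier in electronic energy above the reactant at its lowest located minimum at B3LYP/def2-SVP//B3LYP-D3(BJ)/def2-SVP in the gas phase. Against the starting value, going from B3LYP-D3(BJ)/def2-SVP to B3LYP/def2-SVP//B3LYP-D3(BJ)/def2-SVP, in electronic energy in the gas phase, moves the barrier, counted from the reactant at its lowest located minimum, by 0.4 kcal/mol, which counts as about the same.
B: Next the other basis set with that same functional.
A: Here one finds a 21.6 kcal/mol barrier in electronic energy above the reactant at its lowest located minimum at B3LYP/6-31G(d)//B3LYP-D3(BJ)/def2-SVP in the gas phase. As for the shift, going from B3LYP-D3(BJ)/def2-SVP to B3LYP/6-31G(d)//B3LYP-D3(BJ)/def2-SVP, in electronic energy in the gas phase, lowers the barrier, counted from the reactant at its lowest located minimum, by 1.7 kcal/mol.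
B: What of the reaction energy there?
A: It appears as a reaction energy in electronic energy between the separate, relaxed molecules of the two sides at B3LYP/6-31G(d)//B3LYP-D3(BJ)/def2-SVP in the gas phase that comes to -6.5 kcal/mol.
B: Two levels remain, both with another functional. Which basis set do you take first?
A: The one already used for the geometry, where the result is a 30.0 kcal/mol barrier in electronic energy above the reactant at its lowest located minimum at ωB97X-D/def2-SVP//B3LYP-D3(BJ)/def2-SVP in the gas phase. In comparison, going from B3LYP-D3(BJ)/def2-SVP to ωB97X-D/def2-SVP//B3LYP-D3(BJ)/def2-SVP, in electronic energy in the gas phase, raises the barrier, counted from the reactant at its lowest located minimum, by 6.6 kcal/mol.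
B: And the last level?
A: The computed value is a 30.5 kcal/mol barrier in electronic energy above the reactant at its lowest located minimum at ωB97X-D/6-311+G(d,p)//B3LYP-D3(BJ)/def2-SVP in the gas phase.
B: How does that stand against the geometry's own level?
A: For this saddle point, going from B3LYP-D3(BJ)/def2-SVP to ωB97X-D/6-311+G(d,p)//B3LYP-D3(BJ)/def2-SVP, in electronic energy in the gas phase, raises the barrier, counted from the reactant at its lowest located minimum, by 7.1 kcal/mol.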